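`COC(=O)[N-:3][N+:8](C)=[CH2:9].COCC[C:2]#[CH:4]>>COCC[C:2]1=[CH:4][CH2:9][N:8](C)[N:3]1C(=O)OC`

`COC(=O)[N-:3][N+:8](C)=[CH2:9].FC(F)(F)OC[C:2]#[CH:4]>>COC(=O)[N:3]1[N:8](C)[CH2:9][CH:4]=[C:2]1COC(F)(F)F`

Taken from left to right as drawn, each of the two reactions is a 1,3-dipolar cycloaddition of an azomethine imine to an alkyne.

The single change between the two structures lies on the alkyne: in the methoxymethyl member the methylene group attached to C2 carries a methoxymethyl group, and in the trifluoromethoxy member that methylene group carries a trifluoromethoxy group. On the left-hand side of each reaction stand two separate molecules. One is the azomethine imine, in which the methylene end C9 is joined by a double bond to N8, N8 bears a methyl group and a formal positive charge, and N3 bears the ester group and a formal negative charge. The other is the alkyne, with a triple bond between C2 and C4 and a hydrogen on C4. On the right-hand side stands one molecule, with a five-membered ring of C2, C4, C9, N8 and N3 and no formal charges. The right-hand side has two bonds that the left-hand side does not have: C9-C4 and N3-C2. What is gone is one bond from each of two multiple bonds: C9-N8 is a single bond on the right-hand side, and C4-C2 is a double bond. The changed group sits on no atom whose bonds change, but on a neighbour of C2 on both sides: the methylene group stands between it and C2, which is a carbon of the triple bond on the left-hand side and a ring carbon bonded to N3 on the right-hand side.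

What is compared throughout is the electronic reaction energy in the gas phase; one definition serves both members: right-hand side less left-hand side, taken between the separate, relaxed molecules of the two sides; lower means further towards the negative; at 1.0 kcal/mol or less apart, two reaction energies are too close to call; the four numbers rest on the structures optimised at B3LYP-D3(BJ)/def2-SVP.

At B3LYP-D3(BJ)/def2-SVP the reaction energy of the methoxymethyl member is -68.9 kcal/mol and that of the trifluoromethoxy member -71.9 kcal/mol; the trifluoromethoxy member's reaction energy is the lower of the two, by 3.0 kcal/mol.

The methoxymethyl member's reaction energy at B3LYP-D3(BJ)/def2-TZVP amounts to -58.8 kcal/mol, the trifluoromethoxy member's to -62.4 kcal/mol: a difference of 3.6 kcal/mol, and the trifluoromethoxy member lies lower.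

The difference, the trifluoromethoxy member's reaction energy less the methoxymethyl member's, is itself a reaction energy: that of a formal exchange, the trifluoromethoxy member's reaction run forwards and the methoxymethyl member's run backwards.

As the level changes, the methoxymethyl member's reaction energy shifts by +10.1 kcal/mol, the trifluoromethoxy member's by +9.5 kcal/mol; the difference reads -3.0 kcal/mol at B3LYP-D3(BJ)/def2-SVP and -3.6 kcal/mol at B3LYP-D3(BJ)/def2-TZVP and so changes by 0.6 kcal/mol.

From 257 reactions of this class 263 pairs were formed and counted: this change of level shifts a reaction energy by 9.1 kcal/mol and the difference within a pair by 0.4 kcal/mol, median sizes; in eight pairs out of ten the difference changes by at most 0.8 kcal/mol; 197 pairs can be ranked at B3LYP-D3(BJ)/def2-SVP, and at B3LYP-D3(BJ)/def2-TZVP the ranking is unchanged in 189, reversed in none and lost, as too close, in 8; this pair is one of the pairs counted for the class.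

If a further pair from the class is to be judged, no correction is applied: the difference at B3LYP-D3(BJ)/def2-SVP is taken over at B3LYP-D3(BJ)/def2-TZVP, and eight times out of ten that misses by 0.8 kcal/mol or less; in 189 of the 197 ranked pairs the lower member stays the same; single reaction energies are shifted at least twice as much, 9.1 kcal/mol against 0.4 kcal/mol in the median; agreement between the two settings is counted; the accuracy of either level is a separate matter.

For this pair the rule is off by 0.6 kcal/mol, a miss within the 0.8 kcal/mol that covers eight pairs in ten; the ranking is the same both times: the trifluoromethoxy member lies lower at B3LYP-D3(BJ)/def2-SVP and at B3LYP-D3(BJ)/def2-TZVP.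

How often such an estimate holds was counted on some computed cases of the class; for further cases it may hold less often.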